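Bonds to make in `O=S(=O)(c1ccccc1)[CH:6]=[N+:2]=[N-:4].c1coc([C:7]#[CH:1])n1>>O=S(=O)(c1ccccc1)[C@@H:6]1[N:2]=[N:4][CH:1]=[C:7]1c1ncco1`: C6-C7 and N4-C1; bonds to break outright: none. The step drawn here, read from left to right, is a 1,3-dipolar cycloaddition of a diazo compound to an alkyne.

Start with the diazo partner. It is a chain of three atoms: C6, then N2, then N4. As drawn, C6-N2 is a double bond, N2 carries the formal plus charge, and N4, at the end of the chain, carries the formal minus charge. C6 bears one hydrogen and a phenylsulfonyl group, attached through sulfur; that sulfur also holds two oxygens and the phenyl ring.

Now the alkyne partner: C7 and C1, joined by a triple bond. C1 is the terminal carbon and bears one hydrogen. C7 bears an oxazole ring, attached at the ring carbon that stands between the ring oxygen and the ring nitrogen.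

Pairing of the ends, as drawn: C6 bonds to C7, the alkyne carbon with the oxazole, and N4 bonds to C1, the alkyne carbon with the hydrogen. In the same step, C6-N2 drops to a single bond and C7-C1 drops to a double bond.

New in the product is a ring of five atoms, C6, N2, N4, C1 and C7, and the formal charges of the diazo chain are gone. C6 is now a saturated ring carbon with four different substituents: hydrogen, the phenylsulfonyl group, N2 and C7. The product is drawn with one configuration there. C1 keeps its hydrogen and C7 its oxazole.

Gas phase, electronic energies, barriers from the separated molecules; the geometries come from B3LYP-D3(BJ)/def2-SVP. Between M06-2X/def2-TZVP and ωB97M-V/def2-TZVP this step's barrier moves by -2.0 kcal/mol: from 15.5 kcal/mol to 13.5 kcal/mol. For that change the class's median is -1.9 kcal/mol over 226 steps computed alike; eight of ten lie between -2.4 kcal/mol and -1.4 kcal/mol; this step lies inside that span. The barrier at M06-2X/def2-TZVP with the class's median added came within 0.5 kcal/mol of the barrier at ωB97M-V/def2-TZVP in eight of ten or more of these steps: allow for as much on a next step of the class. For this step too the sum came within the allowance: 13.6 kcal/mol, 0.1 kcal/mol from its barrier at ωB97M-V/def2-TZVP.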